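`CC(C)[C@@H:5](C)[CH2:1][O:8][CH:3]=[O:9]>>CC(C)[C:5](C)=[CH2:1].[O:8]=[CH:3][OH:9]`

`C[C@@H:5](c1ccc([N+](=O)[O-])cc1)[CH2:1][O:8][CH:3]=[O:9]>>C[C:5](c1ccc([N+](=O)[O-])cc1)=[CH2:1].[O:8]=[CH:3][OH:9]`

The two reactions shown share their class: either one, taken from left to right as drawn, is an ester pyrolysis (syn elimination of an acid from a carboxylic or carbonic ester).

The single change between the two structures is the group on C5: an isopropyl group in the isopropyl member, a 4-nitrophenyl group in the 4-nitrophenyl member. On the left-hand side of each reaction stands one molecule, a formate ester. In it, the methylene carbon C1 carries O8, O8 is bonded to the formyl carbon C3, and C3 carries O9 as its carbonyl oxygen. C5, the neighbour of C1, carries H5, a methyl group and the varied group. On the right-hand side stand two molecules: an alkene with its double bond between C5 and C1, and formic acid, in which the former H5 is bonded to O9. The H5-O9 bond is new on the right-hand side. The H5-C5 bond and the C1-O8 bond are gone. The C5-C1 bond rises to a double bond, the O8-C3 bond rises to a double bond, and the C3-O9 bond drops to a single bond. The varied group sits directly on C5 on both sides, on an atom whose bonds change: on the left-hand side at the carbon that bears H5, on the right-hand side at one end of the alkene double bond. In the isopropyl member, the central carbon of the group is the atom bonded to C5. In the 4-nitrophenyl member, a carbon of the six-membered benzene ring is bonded to C5, and the nitro group stands on the ring carbon para to it.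

Only the medium changes; the reaction energies stay electronic and at B3LYP-D3(BJ)/def2-SVP; reaction energies are ranked with their signs, the more negative being the lower, and not ranked at 1.0 kcal/mol or less apart; for both members the reaction energy is taken between the separate, relaxed molecules of the two sides, right-hand side less left-hand side; the structures of reactants and products were optimised once, in the gas phase, and both media use them.

The reaction energies in the gas phase are 18.1 kcal/mol (the isopropyl member) and 16.4 kcal/mol (the 4-nitrophenyl member); the two differ by 1.7 kcal/mol, with the 4-nitrophenyl member the lower.

In a conductor-like polarizable continuum model of acetonitrile the isopropyl member shows a reaction energy of 15.1 kcal/mol, the 4-nitrophenyl member one of 13.9 kcal/mol; the difference comes to 1.2 kcal/mol, and the lower value belongs to the 4-nitrophenyl member.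

On paper, the 4-nitrophenyl member's reaction forwards and the isopropyl member's backwards add up to an exchange, whose energy is the 4-nitrophenyl member's reaction energy less the isopropyl member's.

The step from the gas phase to the conductor-like model of acetonitrile changes the reaction energy of the isopropyl member by -3.0 kcal/mol and that of the 4-nitrophenyl member by -2.5 kcal/mol; the difference between the two changes by 0.5 kcal/mol, from -1.7 kcal/mol to -1.2 kcal/mol.

For 204 counted pairs from 220 reactions of the class, a pair's difference changes by a median of 0.4 kcal/mol, against 2.9 kcal/mol for a reaction energy alone, both as sizes; in eight pairs out of ten the change is 0.7 kcal/mol or less; of 128 pairs with a lower member in the gas phase, that member is still the lower in the conductor-like model of acetonitrile in 115, the other one in none, and the call is too close in 13; the pairs counted for the class include this pair.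

In the case of one more pair from this class, take the difference in the conductor-like model of acetonitrile to be its value in the gas phase: within 0.7 kcal/mol of that value eight times out of ten; the ranking is kept in 115 of 128 ranked pairs; a difference changes by 0.4 kcal/mol in the median, a reaction energy on its own shifts by 2.9 kcal/mol: at least twice as much; the accuracy of the continuum model is not what these counts test.

For this pair the rule is off by 0.5 kcal/mol, a miss within the 0.7 kcal/mol that covers eight pairs in ten; in the gas phase as in the conductor-like model of acetonitrile, the lower reaction energy belongs to the 4-nitrophenyl member.

How often such an estimate holds was counted on some computed cases of the class; for further cases it may hold less often.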